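The reactant end of the path holds two molecules, still joined by no bond. The step as drawn is `COC(=O)[c:11]1[n:9][cH:10][cH:4][n:6][n:7]1.CC(=O)[C:3](C)=[CH2:2]>>COC(=O)[C@:11]12[N:9]=[CH:10][C@H:4]([N:6]=[N:7]1)[CH2:2][C@:3]2(C)C(C)=O`. As drawn, from left to right, this step is a Diels-Alder reaction of an azine with an alkene.

The azine `COC(=O)[c:11]1[n:9][cH:10][cH:4][n:6][n:7]1` is a six-membered ring of three nitrogen atoms and three carbon atoms. Going round the ring, C11 carries the ester group and is bonded to N9 and N7; N9 leads on to C10, C10 to C4, C4 to N6, and N6 to N7. C10 and C4 each carry one hydrogen, and C11 and C4 stand at opposite corners of the ring. The alkene `[CH2:2]=[C:3](C)C(C)=O` has a methylene end, C2, and a substituted end, C3, which carries a methyl group and an acetyl group.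

The product `COC(=O)[C@@:11]12[N:9]=[CH:10][C@@H:4]([CH2:2][C@:3]1(C)C(C)=O)[N:6]=[N:7]2` shows what the step has to do. C11-C3 and C4-C2 are the two new bonds. C11 and C4 become bridgeheads, linked by three bridges: N9 and C10, N7 and N6, C3 and C2. C3-C2 drops to a single bond. N7-N6 rises to a double bond. N9-C10 rises to a double bond. C11-N7, N6-C4, C11-N9 and C10-C4 are drawn as single bonds in the product. C3 now has four carbon neighbours: C11, C2, the methyl carbon and the acetyl carbon. C11, C4 and C3 are drawn as stereocentres.

The atoms to look at along the path are C11 and C3 on one side of the ring, C4 and C2 on the other. Unless something else is named, an energy here is an electronic energy at B3LYP-D3(BJ)/def2-SVP in the gas phase, and a barrier is counted from the complex of the two partners. The bond orders are of Wiberg's kind, in the IAO basis and the charges are IAO charges. For these two pairs, at 4% of the stretch of the path in which the bonds change the electronic energy at B3LYP-D3(BJ)/def2-SVP in the gas phase is 9.2 kcal/mol above the complex of the two partners, with C11-C3 at 2.76 Å (bond order 0.04), C4-C2 at 2.54 Å (0.07).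

Where does the transition state lie? The transition state comes at 48% of the stretch of the path in which the bonds change. Judged by how far the bond changes have come, the transition state is central. The path runs in one stage.

How high does the transition state stand? The calculation gives a barrier in electronic energy above the complex of the two partners at B3LYP-D3(BJ)/def2-SVP in the gas phase that comes to 22.0 kcal/mol. Beside it stands a barrier in electronic energy above the complex of the two partners at ωB97M-V/def2-TZVP//B3LYP-D3(BJ)/def2-SVP in the gas phase that comes to 24.5 kcal/mol.

Turning again to C11-C3 and C4-C2, at 98% of the stretch of the path in which the bonds change the electronic energy at B3LYP-D3(BJ)/def2-SVP in the gas phase is 4.3 kcal/mol above the complex of the two partners, with C11-C3 at 1.77 Å (bond order 0.79), C4-C2 at 1.57 Å (0.93). At 98% of that stretch the path is not yet at its end: the energy there lies 3.7 kcal/mol above the minimum at the product end of the path. Last comes a reaction energy of 0.6 kcal/mol in electronic energy between the minima at the two ends of the path at B3LYP-D3(BJ)/def2-SVP in the gas phase. For steps of this kind the more reliable ωB97M-V/def2-TZVP puts the reaction energy about 6 kcal/mol lower than B3LYP-D3(BJ)/def2-SVP does, which would make it about -5 kcal/mol for this step. In electronic energy the step is therefore downhill, not uphill.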